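`C[C:4](C)([S@@+:6](c1ccoc1)[CH2-:9])[CH3:5]`

H5-C9 is the bond to make, H5-C5 and C4-S6 are the bonds to break, and the labels stand on this drawing: `C[C:4](C)([S@@+:6](c1ccoc1)[CH2-:9])[CH3:5]>>c1cc([S:6][CH3:9])co1.C[C:4](C)=[CH2:5]`. As drawn, from left to right, this step is an alpha',beta elimination of a free sulfonium ylide over five centres, the ylide carbon taking the beta hydrogen, giving an alkene and a sulfide. The reactant, `[CH2-:9][S@+:6](c1ccoc1)[C:4](C)(C)[CH3:5]`, has a sulfur with a formal positive charge, S6, and three carbons are attached to it. One is C9, a methylene carbon with a formal negative charge. One is C4, which bears C5 and two further methyl groups. The third is a carbon of a furan ring, a ring of five atoms with one oxygen, and this carbon stands next but one to the ring oxygen. S6 is drawn as a stereocentre. C5 is a methyl group in the reactant, and H5 is one of its three hydrogens. The product side has two neutral molecules. In the sulfide `[CH3:9][S:6]c1ccoc1`, S6 stands between the ring and C9. H5 passes from C5 to C9, and C9 is a methyl group in this product. The other product is the alkene `[CH2:5]=[C:4](C)C`, built from C4, C5 and the two further methyl groups. C5-C4 rises to a double bond, and C5 is a methylene end there. The two levels differ in how the energy is computed, not in the structures: the geometries are those of B3LYP-D3(BJ)/def2-SVP; a reaction energy is the difference between the separate, relaxed molecules of the two sides; the comparison is of electronic energies in the gas phase. The reaction energy of this step is -33.3 kcal/mol at B3LYP-D3(BJ)/def2-SVP, -31.7 kcal/mol at B3LYP-D3(BJ)/def2-TZVP: a shift of +1.6 kcal/mol. Among the 62 steps counted for this class, the shift has a median of +1.6 kcal/mol, eight of ten from +0.6 kcal/mol to +2.6 kcal/mol; this step, one of those counted, lies inside that span. For a further step in this class, its reaction energy at B3LYP-D3(BJ)/def2-SVP plus 1.6 kcal/mol stands for the one at B3LYP-D3(BJ)/def2-TZVP, with a margin of 1.0 kcal/mol, as far as that span reaches from the median; it is the shift's spread that the margin measures: how near either level comes to the true value is another matter; 1.0 kcal/mol of margin on a median of 1.6 kcal/mol is more than half: what carries to a further step is the direction of the shift more than its size. On this step -33.3 kcal/mol plus 1.6 kcal/mol gives -31.7 kcal/mol, which is the value computed at B3LYP-D3(BJ)/def2-TZVP to the tenth; if the 1.6 kcal/mol is left out, the gap comes to 1.6 kcal/mol.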